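`N[C:7](O)=[O:5].C[CH2:4][OH:9]`

How far apart do two kinds of calculation place the barrier of one hydrogen-transfer step, does this step go with its class, and what is to be allowed for on a next step of that class? An amino group and a hydroxyl group sit on C7, and a methyl group sits on C4, in the step `N[C:7](O)=[O:5].C[CH2:4][OH:9]>>N[CH:7](O)[OH:5].C[CH:4]=[O:9]`. Sorted by what happens to the bonds, this step stands with steps that start from two molecules, from a public data set, recomputed alike, in which likewise a carbon-hydrogen bond forms, a hydrogen-oxygen bond forms, a carbon-hydrogen bond breaks, a hydrogen-oxygen bond breaks, a carbon-oxygen single bond becomes a double bond and a carbon-oxygen double bond becomes a single bond. Membership goes by the changing bonds and by which of them share an atom, not by what else the molecules bear; the largest member has 9 non-hydrogen atoms. One molecule, `N[C:7](=[O:5])O`, is carbamic acid: C7 is its carbonyl carbon, double-bonded to O5. The other, `C[CH2:4][OH:9]`, is ethanol: C4 is its methylene carbon, which bears H4 and is bonded to O9, and O9 bears H9. Two hydrogens pass between the molecules. H4 passes from C4 to C7: C4-H4 breaks and C7-H4 forms. H9 passes from O9 to O5: H9-O9 breaks and O5-H9 forms. C4-O9 rises to a double bond, and C7-O5 drops to a single bond. At the transition state the reacting atoms C7, O5, H9, O9, C4 and H4 form a ring of six atoms. The products are `N[CH:7](O)[OH:5]`, where C7 now bears the former H4, the amino group and two hydroxyl groups, and acetaldehyde, `C[CH:4]=[O:9]`, where C4 bears the methyl group, one hydrogen and the new double bond to O9. Electronic energies in the gas phase, barriers from the separated molecules; both levels on geometries from B3LYP-D3(BJ)/def2-SVP. From B3LYP/def2-SVP to B3LYP-D3(BJ)/def2-SVP this step's barrier goes from 48.7 kcal/mol to 44.4 kcal/mol: by -4.3 kcal/mol. Of its class 30 steps are computed alike: for them that move has a median of -4.2 kcal/mol, and eight of ten lie between -5.1 kcal/mol and -3.3 kcal/mol: this step lies inside that span. What carries over to a next step computed alike is the barrier at B3LYP/def2-SVP plus the class's median, with an allowance of 0.9 kcal/mol, as an estimate of the barrier at B3LYP-D3(BJ)/def2-SVP: of the steps counted, eight of ten or more bear that out. With nothing added this step's barriers at B3LYP/def2-SVP and at B3LYP-D3(BJ)/def2-SVP lie 4.3 kcal/mol apart; once the median is added the distance is 0.1 kcal/mol (the sum: 44.5 kcal/mol): within the allowance. This step is one of the 30 steps counted.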